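`Br[C:5]#[N+:1][O-:7].CC[C:3](C)=[CH2:2]>>CC[C@@:3]1(C)[C:5](Br)=[N:1][O:7][CH2:2]1`

`CC[C:5]#[N+:1][O-:7].CC[C:3](C)=[CH2:2]>>CC[C:5]1=[N:1][O:7][CH2:2][C@:3]1(C)CC`

The two reactions shown share their class: either one, taken from left to right as drawn, is a 1,3-dipolar cycloaddition of a nitrile oxide to an alkene.

The bromo member and the ethyl member have the same alkene on the left-hand side, `CC[C:3](C)=[CH2:2]`, in which C2 is a methylene end doubly bonded to C3, and C3 bears a methyl and an ethyl group. Its partner on that side is a nitrile oxide, a chain of C5, N1 and O7 with a triple bond C5-N1, a positive formal charge on N1 and a negative one on O7: `Br[C:5]#[N+:1][O-:7]` in the bromo member, `CC[C:5]#[N+:1][O-:7]` in the ethyl member. The right-hand side of each reaction is a single neutral molecule with a five-membered ring, `CC[C@@:3]1(C)[C:5](Br)=[N:1][O:7][CH2:2]1` for the bromo member and `CC[C:5]1=[N:1][O:7][CH2:2][C@:3]1(C)CC` for the ethyl member. That ring runs C3, C5, N1, O7, C2 and back to C3. Two bonds are new on this side, in both members: C5-C3 and O7-C2. No bond between two atoms is gone; C3-C2 drops to a single bond, C5-N1 is drawn as a double bond, and the formal charges are gone. The one group that is changed stands on C5: a bromine atom in the bromo member, an ethyl group in the ethyl member. On both sides it sits directly on an atom whose bonds change.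

Reactants and products keep their gas-phase structures, and the solvent model is applied to these in a single-point calculation; neither the kind of energy nor the level changes: each number is an electronic reaction energy at B3LYP-D3(BJ)/def2-SVP; a reaction energy is, for both members, the difference between the separate, relaxed molecules of the two sides, left-hand side subtracted from right-hand side; lower means more negative or less positive, and a lower member is named only where the two differ by more than 1.0 kcal/mol.

In the gas phase, -50.3 kcal/mol is computed as the reaction energy of the bromo member, -41.0 kcal/mol as that of the ethyl member, so that the bromo member lies 9.3 kcal/mol lower.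

In a conductor-like polarizable continuum model of toluene the reaction energy of the bromo member is -50.8 kcal/mol and that of the ethyl member -41.0 kcal/mol; the two differ by 9.8 kcal/mol, with the bromo member the lower.

The difference, the ethyl member's reaction energy less the bromo member's, is itself a reaction energy: that of a formal exchange, the ethyl member's reaction run forwards and the bromo member's run backwards.

As the medium changes, the bromo member's reaction energy shifts by -0.5 kcal/mol, the ethyl member's by 0.0 kcal/mol; with its sign, the difference is +9.3 kcal/mol before and +9.8 kcal/mol after the change, 0.5 kcal/mol apart.

For 865 pairs from 961 reactions of the class, this change of medium shifts a reaction energy by 0.4 kcal/mol and the difference within a pair by 0.3 kcal/mol, median sizes; in eight pairs out of ten the difference changes by at most 0.7 kcal/mol; 624 pairs can be ranked in the gas phase, and in the conductor-like model of toluene the ranking is unchanged in 589, reversed in none and lost, as too close, in 35; this pair is part of that count.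

Looking ahead to the next pair of this class, the difference in the conductor-like model of toluene can be put equal to the one in the gas phase, a rule that is off by 0.7 kcal/mol or less eight times out of ten; in 589 of the 624 ranked pairs the lower member stays the same; the 0.3 kcal/mol of a difference compares with 0.4 kcal/mol for a reaction energy on its own: larger, though not double; the 0.7 kcal/mol reflects how the differences scatter, not how accurate the continuum model is.

For this pair the rule is off by 0.5 kcal/mol, a miss within the 0.7 kcal/mol that covers eight pairs in ten; and the bromo member keeps the lower reaction energy from the gas phase to the conductor-like model of toluene.

How often such an estimate holds was counted on some computed cases of the class; for further cases it may hold less often.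

On the same geometries the more reliable ωB97M-V/def2-TZVP gives gas-phase reaction energies of -57.4 kcal/mol for the bromo member and -47.1 kcal/mol for the ethyl member.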